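Here is today's case, and read it slowly with me before we say anything about it: `CC(C)(C)[CH:6]=[N+:4]=[N-:7].C/[CH:9]=[CH:8]\C=O>>CC(C)(C)[C@H:6]1[N:4]=[N:7][C@@H:8](C=O)[C@H:9]1C`. The forecaster thought of the diazo compound as a dipole that would add across the carbon-carbon double bond of its partner.

The step drawn here, read from left to right, is a 1,3-dipolar cycloaddition of a diazo compound to an alkene.

Partner A is `CC(C)(C)[CH:6]=[N+:4]=[N-:7]`, which bears N4, C6 and N7, and partner B is `C/[CH:9]=[CH:8]\C=O`, which bears C8 and C9. What can you read off the drawing? C6 carries the tert-butyl group and stands at the carbon end of the diazo unit. C9 carries the methyl group, C8 carries the aldehyde group, and a double bond joins C8 and C9. On the right you see a five-membered ring made of C6, N4, N7, C8 and C9. C6-C9 forms and N7-C8 forms, so the ring closes.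

Now follow the forecaster. It reasoned that a nucleophilic dipole was meeting an electron-poor alkene. The forecaster thought that the carbon end of the diazo group should seek the electrophilic carbon C9. It expected the nitrogen end to pair with C8. How even would the two new bonds be? The forecaster expected them to form unevenly, with C6-C9 well advanced and N7-C8 trailing. It guessed a separate distance for each of the two, with the carbon-carbon contact the shorter.

And the height of the barrier? The forecaster reasoned that the tert-butyl group on C6 and the methyl group on C9 would push each other apart and raise the barrier. The forecaster judged that an activated alkene should still react easily. What of the look of the transition state? The forecaster inferred from the long forming bonds that the transition state would be early. It reasoned that little pyramidalization would be needed at that point.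

Now open the calculation, and start with the forming carbon-carbon bond. The optimised transition state has C6-C9 at 2.17 Å at the transition state. The forecast of 2.25 Å for C6-C9 proved 0.08 Å too long, which counts as a hit. Move to the other forming bond, where the saddle point shows N7-C8 at 2.38 Å. Here, the forecast of 2.60 Å for N7-C8 proved 0.22 Å too long. The finished ring has C6-C9 at 1.56 Å at the product end of the path and N7-C8 at 1.49 Å.

How far have the bonds come? You need one definition for that: by bond order is meant the Wiberg bond order in the IAO basis, by charge the IAO charge, at B3LYP-D3(BJ)/def2-SVP. The calculation assigns C6-C9 with a bond order of 0.43 at the transition state and N7-C8 with a bond order of 0.23. C6-C9 stands at 44% of its change in bond order, and N7-C8 stands at 23% of its change in bond order. On average the two forming bonds stand at 34% of their change in bond order. The blind forecast that the transition state would be early holds: the transition state is early. Along the path the bonds change in one stage. Look also at the bonds present in the reactants, where you find C6-N4 with a bond order of 1.22 at the transition state, N4-N7 with a bond order of 2.34 and C9-C8 with a bond order of 1.43.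

Which way does charge flow between the partners? Partner A has given up 0.19 e of charge at the transition state, and partner B has taken up 0.19 e of charge at the transition state.

Turn now to energies: here the level is B3LYP-D3(BJ)/def2-TZVP//B3LYP-D3(BJ)/def2-SVP in the gas phase, energies are told in electronic energy and a barrier is measured from the separated molecules, save where something else is named. Partner A offers the HOMO of partner A at -5.7 eV at B3LYP-D3(BJ)/def2-SVP and the LUMO of partner A at -1.2 eV at B3LYP-D3(BJ)/def2-SVP. Partner B offers the HOMO of partner B at -6.9 eV at B3LYP-D3(BJ)/def2-SVP and the LUMO of partner B at -1.9 eV at B3LYP-D3(BJ)/def2-SVP. Which pairing of orbitals has the narrower gap? The gap from the HOMO of partner B to the LUMO of partner A at B3LYP-D3(BJ)/def2-SVP, 5.7 eV, is larger than the gap from the HOMO of partner A to the LUMO of partner B at B3LYP-D3(BJ)/def2-SVP, 3.8 eV.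

The step as a whole comes with a -22.5 kcal/mol reaction energy at B3LYP-D3(BJ)/def2-TZVP//B3LYP-D3(BJ)/def2-SVP in the gas phase, in electronic energy, between the separate, relaxed molecules of the two sides. How is the climb built up? The 17.7 kcal/mol of electronic energy to distort partner A, the 12.8 kcal/mol of electronic energy to distort partner B and the electronic interaction energy of -22.2 kcal/mol between them add up to the barrier of 8.3 kcal/mol in electronic energy above the separated molecules at B3LYP-D3(BJ)/def2-SVP in the gas phase. Last comes a barrier of 10.9 kcal/mol at B3LYP-D3(BJ)/def2-TZVP//B3LYP-D3(BJ)/def2-SVP in the gas phase, in electronic energy, above the separated molecules. The blind forecast of 12.0 kcal/mol for the barrier in electronic energy above the separated molecules at B3LYP-D3(BJ)/def2-TZVP//B3LYP-D3(BJ)/def2-SVP in the gas phase proved 1.1 kcal/mol too high, which counts as a hit. On the same geometries the more reliable ωB97M-V/def2-TZVP gives this step a barrier of 12.3 kcal/mol and a reaction energy of -34.9 kcal/mol.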